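What can be read off the drawing alone? The reactant `Oc1n[cH:5][cH:3][nH]1` is a five-membered ring with two nitrogen atoms and three carbon atoms. One ring carbon carries a hydroxy group and sits between the two nitrogens. The other two ring carbons, C5 and C3, are neighbours, and each bears one hydrogen. C5 is bonded to the ring nitrogen that has no hydrogen, and C3 to the ring nitrogen that has one. In the product `OC1=[N+]=[C-:5][CH2:3]N1` the atom (the former H5) stands on C3, which now holds two hydrogens, while C5 holds none and is drawn with a negative formal charge beside a positively charged nitrogen. So C5-H5 breaks and C3-H5 forms, and the three atoms C5, H5 and C3 make up the three-membered ring of the transition state.

What would one guess from this alone? The forecaster reasoned that the ring gives up its cyclic stabilisation and receives a divalent carbon in return. It reasoned that the product should therefore stand high above the reactant, and that the return of the hydrogen should need only a small push. The barrier was expected to sit a little above that reaction energy. The forecaster argued that so costly a step should have a transition state resembling the product. It expected the bond from C5 to H5 to give way first, with the bond to C3 made afterwards. A hydrogen bridging two neighbouring carbons was expected to travel in a single motion over one saddle.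

Before any number can be weighed, its meaning has to be fixed. On energies, barriers are counted from the minimum at the reactant end of the path; unless something else is named they are given in electronic energy, in the gas phase, at B3LYP-D3(BJ)/def2-SVP. On the bonds, by bond order is meant the Wiberg bond order in the IAO basis, by charge the IAO charge.

Where does H5 stand between its two carbons on the way up, and what has that cost? The calculation gives a point on the reactant side of the saddle: 20% into the stretch of the path in which the bonds change, the electronic energy at B3LYP-D3(BJ)/def2-SVP in the gas phase stands at 61.5 kcal/mol above the minimum at the reactant end of the path; C3-H5 is 1.57 Å long (bond order 0.14), C5-H5 is 1.19 Å long (0.79).

The next thing to know is where the top lies. According to the calculation, the transition state lies at 51% of the stretch of the path in which the bonds change. On that position, the blind forecast that the transition state would be late does not hold: judged by how far the bond changes have come, the transition state is central.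

How high is the top? The calculation gives a barrier of 76.5 kcal/mol in electronic energy above the minimum at the reactant end of the path at B3LYP-D3(BJ)/def2-SVP in the gas phase. A second level on the same geometry gives a barrier of 72.5 kcal/mol in electronic energy above the minimum at the reactant end of the path at ωB97M-V/def2-TZVP//B3LYP-D3(BJ)/def2-SVP in the gas phase. As for the height, the blind forecast of 78.0 kcal/mol for the barrier in electronic energy above the minimum at the reactant end of the path at B3LYP-D3(BJ)/def2-SVP in the gas phase came out 1.5 kcal/mol too high, which counts as a hit.

What do the two bonds to H5 look like beyond the saddle, and where does the energy stand there? The calculation places a point on the product side: 75% into the stretch of the path in which the bonds change, the electronic energy at B3LYP-D3(BJ)/def2-SVP in the gas phase stands at 71.5 kcal/mol above the minimum at the reactant end of the path; C3-H5 is 1.16 Å long (bond order 0.76), C5-H5 is 1.63 Å long (0.15).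

Do the two bonds change one after the other? For the breaking bond, C5-H5 reaches half of its change at 45% of the stretch of the path in which the bonds change. For the forming bond, C3-H5 reaches half of its change at 48% of that stretch. On the sequence, the blind forecast that C5-H5 would change before C3-H5 along the path stays open: the calculation does not settle it.

One question remains: does the path hold a pause anywhere between its two ends? On the shape of the path, the forecast that the path would run in one stage holds: the path runs in one stage.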